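What has to be known before anyone can quote a barrier for this step? The structures come first: `Brc1ccc[n:3]c1.C[C:5](=[O:7])[O:9][OH:1]>>Brc1ccc[n+:3]([O-:1])c1.C[C:5]([OH:7])=[O:9]`. N3 is the nitrogen of a six-membered ring, and both of its ring neighbours carry hydrogen; the bromine stands on the ring carbon one atom removed from it. O1 carries H1 and is bonded to O9. O9 stands on C5, which also holds the carbonyl oxygen O7 and a methyl group. As drawn, from left to right, this step is an oxidation of a pyridine at nitrogen to its N-oxide by a peracid. Two bonds form, N3-O1 and H1-O7; two break, O1-H1 and O1-O9. In the same step, C5-O7 drops to a single bond and O9-C5 gains double-bond character.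

How high is the saddle point on the way there? And what exactly does the word barrier refer to, when the kind of energy and the level can each be chosen? What follows is electronic energy at ωB97M-V/def2-TZVP on geometries from B3LYP-D3(BJ)/def2-SVP in the gas phase, with each barrier counted from the separated molecules, wherever nothing else is named. On that footing the step has a barrier that comes to 24.7 kcal/mol above the separated molecules, in electronic energy at ωB97M-V/def2-TZVP//B3LYP-D3(BJ)/def2-SVP in the gas phase.

Is a bare electronic energy enough? The vibrations have to be brought in before that can be said. The zero-point term brings a barrier that comes to 24.3 kcal/mol above the separated molecules, in electronic energy with zero-point energy at ωB97M-V/def2-TZVP//B3LYP-D3(BJ)/def2-SVP in the gas phase. The enthalpy of activation is the difference in enthalpy between the saddle point and the separated molecules. For this step the calculation has a barrier that comes to 24.4 kcal/mol above the separated molecules, in enthalpy at ωB97M-V/def2-TZVP//B3LYP-D3(BJ)/def2-SVP in the gas phase.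

Which free energy, though? A sceptic has to ask, because the treatment of the low modes and the standard state are both choices. The harmonic treatment leads to a barrier that comes to 34.8 kcal/mol above the separated molecules, in free energy (harmonic, 1 atm) at ωB97M-V/def2-TZVP//B3LYP-D3(BJ)/def2-SVP in the gas phase. Changing the standard state alone leads to a barrier that comes to 32.9 kcal/mol above the separated molecules, in free energy (harmonic, 1 M) at ωB97M-V/def2-TZVP//B3LYP-D3(BJ)/def2-SVP in the gas phase. With the low modes treated separately, the computed value is a barrier that comes to 36.6 kcal/mol above the separated molecules, in free energy (low modes after Grimme, 1 atm) at ωB97M-V/def2-TZVP//B3LYP-D3(BJ)/def2-SVP in the gas phase. The same treatment on the other standard state brings a barrier that comes to 34.7 kcal/mol above the separated molecules, in free energy (low modes after Grimme, 1 M) at ωB97M-V/def2-TZVP//B3LYP-D3(BJ)/def2-SVP in the gas phase.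

What remains if the structures are held still and only the level is changed? Keeping the structures of the saddle point and of the minima on both sides as B3LYP-D3(BJ)/def2-SVP gave them, the barrier in electronic energy above the separated molecules in the gas phase is 14.4 kcal/mol at B3LYP-D3(BJ)/def2-SVP, 15.8 kcal/mol at B3LYP-D3(BJ)/def2-TZVP, 19.5 kcal/mol at PBE0-D3(BJ)/def2-TZVP, 22.8 kcal/mol at ωB97X-D/def2-SVP and 24.7 kcal/mol at ωB97M-V/def2-TZVP. Each of these can be set against the level that produced the geometries. For the basis set, from B3LYP-D3(BJ)/def2-SVP to B3LYP-D3(BJ)/def2-TZVP//B3LYP-D3(BJ)/def2-SVP the barrier, counted from the separated molecules, rises by 1.4 kcal/mol; both barriers are in electronic energy in the gas phase. For a change of functional, from B3LYP-D3(BJ)/def2-SVP to PBE0-D3(BJ)/def2-TZVP//B3LYP-D3(BJ)/def2-SVP the barrier, counted from the separated molecules, rises by 5.1 kcal/mol; both barriers are in electronic energy in the gas phase. Starting from that same geometry level once again, from B3LYP-D3(BJ)/def2-SVP to ωB97X-D/def2-SVP//B3LYP-D3(BJ)/def2-SVP the barrier, counted from the separated molecules, rises by 8.4 kcal/mol; both barriers are in electronic energy in the gas phase.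

And where does the step lead once the saddle point is passed? The path ends with a reaction energy that comes to -28.1 kcal/mol between the minima at the two ends of the path, in electronic energy at B3LYP-D3(BJ)/def2-SVP in the gas phase. The calculation also finds a reaction energy that comes to -25.9 kcal/mol between the minima at the two ends of the path, in electronic energy at ωB97M-V/def2-TZVP//B3LYP-D3(BJ)/def2-SVP in the gas phase.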